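I look at the drawing: `c1(ccc(-c2nc3c(non3)n[c:9]2[O-:1])cc1)[N+](=O)[O-].C[CH2:2][Br:3]>>c1c([N+](=O)[O-])ccc(c1)-c1nc2nonc2n[c:9]1[O:1][CH2:2]C.[Br-:3]`. On the left stand the substrate and the bromoethane. O1 carries the negative charge and sits on C9, a carbon of a six-membered ring. That ring is fused to a five-membered ring with two nitrogens and an oxygen. One neighbour of C9 is a ring nitrogen. The other neighbour is a ring carbon bearing the nitrophenyl group. On the other partner, C2 carries a methyl group and Br3. I commit to the bond changes. O1-C2 forms. C2-Br3 breaks. On the right, O1 sits between C9 and C2, and bromide is a separate ion. In kind, the step is an SN2 attack on an alkyl halide by an aryloxide.

The forecaster reasoned that the charge on O1 would spread through C9 into the fused rings. It thought the ring nitrogens could carry much of that charge. The forecaster judged this oxygen a weak nucleophile. The forecaster argued that the oxygen would have to draw charge back to reach the transition state, and that this would cost energy. The methyl group on C2 should add a small penalty too. The forecaster expected a barrier above that of simple phenoxides. The forecaster reasoned that O1-C2 would stay long at the saddle point, since the delocalized oxygen would be reluctant to commit its charge. The forecaster expected a clearly stretched C2-Br3 bond there.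

I turn to the calculation. The reactant shows C2-Br3 at 1.97 Å in the path's first minimum. The product shows an O1-C2 distance of 1.46 Å at the end of the path. What about the saddle point? The optimised structure has O1-C2 at 1.92 Å and C2-Br3 at 2.58 Å at the saddle. The guess of 2.00 Å for O1-C2 proved 0.08 Å too long. For the breaking bond, the forecast of 2.42 Å for C2-Br3 was 0.16 Å too short. Next, the geometry at the reacting carbon: the calculation shows O1-C2-Br3 at 164° in the transition state. GFN2-xTB supplied the Wiberg bond orders and the charges. How far have the bonds changed there? The structure carries an O1-C2 bond order of 0.44 in the transition state beside a C2-Br3 bond order of 0.35. The link from the oxygen to the ring belongs in the picture as well, with a C9-O1 bond order of 1.39. Which partner gives electrons? The substrate has given up charge at the transition state, and the bromoethane has taken up charge at the transition state.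

Now the height of the step. The origin of both energies and geometries is the neural network potential OrbMol v2. Counting starts at the two partners' complex, with gas-phase electronic energy, unless noted. For this step I find a barrier that comes to 21.3 kcal/mol. The blind forecast of 23.0 kcal/mol for the barrier ended up 1.7 kcal/mol too high. A single initial conformer lies behind the barrier. The potential mimics ωB97M-V/def2-TZVPD.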